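Look at one spot in these two structures, because a single group is all that changes. The carbon of the three-membered ring that carries the sulfur bears a tert-butyl group in `CC(C)(C)C1([S@@H+:8][SiH2-:7])CC1>>CC(C)(C)C1([S:8][SiH3:7])CC1` and a phenyl group in `c1ccc(C2([S@H+:8][SiH2-:7])CC2)cc1>>c1ccc(C2([S:8][SiH3:7])CC2)cc1`. Everything else is drawn alike, apart from the configuration at S8, which does not matter because both enantiomers of each reactant react the same way.

What happens in both? Read the labels: H8 sits on S8, and it moves across to Si7. S8-H8 breaks and Si7-H8 forms in the same step, and the two formal charges drawn on S8 and Si7 are gone in the product.

Now, where does the changed group stand relative to those atoms? It is on no reacting atom. It stands on the ring carbon bonded to S8, next to an atom that loses a bond, and Si7 lies one atom beyond S8. That leaves you with some open questions. Does the swap touch the barrier at all? Does it alter the breaking bond on S8? Does it reach as far as the forming bond on Si7? And where does each step end?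

You need a common footing for energies: unless something else is named, barriers are counted from the reactant at its lowest located minimum and given in electronic energy, in the gas phase, at ωB97M-V/def2-TZVP//B3LYP-D3(BJ)/def2-SVP. Take the barrier, then. Going from the tert-butyl member to the phenyl member lowers the barrier in electronic energy above the reactant at its lowest located minimum at ωB97M-V/def2-TZVP//B3LYP-D3(BJ)/def2-SVP in the gas phase by 2.0 kcal/mol, from 21.8 kcal/mol to 19.8 kcal/mol.

Now go to the two transition states and look at the bonds. By bond order is meant the Wiberg bond order in the IAO basis, at B3LYP-D3(BJ)/def2-SVP. Start with the tert-butyl member. Which has moved on further at its saddle point, the bond being broken on S8 or the one being made on Si7? At the transition state of the tert-butyl member, Si7-H8 and S8-H8 are about equally far along. And with the phenyl group on the ring carbon, what do you find? At the transition state of the phenyl member, Si7-H8 and S8-H8 are about equally far along.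

Where on the path do these saddle points stand? The transition state is central in both members. Put the two side by side now, bond by bond, first S8-H8 and then Si7-H8, in length and in progress. The two members are about the same in the Si7-H8 distance, the S8-H8 distance, the share of its change in bond order that Si7-H8 has made and the share of its change in bond order that S8-H8 has made, all at the transition state.

What about the end of the step, with the former H8 on Si7 and a neutral S8 in each product? The reaction energy in electronic energy between the reactant and the product, each at its lowest located minimum at ωB97M-V/def2-TZVP//B3LYP-D3(BJ)/def2-SVP in the gas phase for the phenyl member, -45.2 kcal/mol, is lower than that for the tert-butyl member, -43.4 kcal/mol.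

One more look: what do the two barriers come to at the other level of theory in play? The barrier in electronic energy above the reactant at its lowest located minimum at B3LYP-D3(BJ)/def2-SVP in the gas phase for the phenyl member, 15.4 kcal/mol, is lower than that for the tert-butyl member, 17.5 kcal/mol.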